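`O=[C:1]1[O:6][CH2:7][CH:2]=[CH:5][C@@H:3]1Cc1ccccc1>>O=[C:1]=[O:6].c1ccc(C/[CH:3]=[CH:5]/[CH:2]=[CH2:7])cc1`

`O=[C:1]1[O:6][CH2:7][CH:2]=[CH:5][C@H:3]1c1ccco1>>O=[C:1]=[O:6].c1coc(/[CH:3]=[CH:5]/[CH:2]=[CH2:7])c1`

The two reactions drawn here belong to one class: read from left to right, each is a retro-hetero-Diels-Alder loss of carbon dioxide from a 3,6-dihydro-2-pyranone to a diene.

The benzyl member and the 2-furyl member share one ring of six atoms, in the order C1, O6, C7, C2, C5, C3. C1 is a lactone carbonyl carbon bonded to the ring oxygen O6, C7 is a methylene carbon, C2 and C5 are joined by the ring double bond, and C3 is a stereocentre linking C5 to C1. Two bonds break, C3-C1 and C7-O6, and none forms. C3-C5 rises to a double bond, C2-C7 rises to a double bond, O6-C1 rises to a double bond, and C5-C2 drops to a single bond. The one group that is changed is the substituent on C3, itself an end of the breaking bond C3-C1. In the benzyl member, C3 carries a methylene carbon bearing a phenyl ring; in the 2-furyl member, C3 carries a furan ring directly, through the ring carbon next to the furan oxygen. C1, O6 and the carbonyl oxygen leave as carbon dioxide. The other product is a diene with the chain C7, C2, C5, C3, drawn trans about C3-C5, with a methylene end at C7 and the varied group on C3.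

One set of geometries, from B3LYP-D3(BJ)/def2-SVP, serves both levels; no lower barrier is named where the two lie within 1.0 kcal/mol; electronic energy and the gas phase hold for every barrier here; either member's barrier starts from the reactant at its lowest located minimum.

At B3LYP/def2-SVP one finds a barrier of 39.3 kcal/mol for the benzyl member and of 36.6 kcal/mol for the 2-furyl member; the 2-furyl member's is the lower by 2.7 kcal/mol.

The benzyl member's barrier stands at 39.0 kcal/mol and the 2-furyl member's at 36.4 kcal/mol at B3LYP-D3(BJ)/def2-SVP; between the two lies a gap of 2.6 kcal/mol, the 2-furyl member being the lower.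

The benzyl member's barrier moves by -0.3 kcal/mol from B3LYP/def2-SVP to B3LYP-D3(BJ)/def2-SVP, the 2-furyl member's by -0.2 kcal/mol; the gap between the two, counted as the 2-furyl member's barrier less the benzyl member's, changes from -2.7 kcal/mol to -2.6 kcal/mol, by 0.1 kcal/mol.

Over 387 counted pairs, made of 306 reactions of this class, the same change of level moves a barrier by 0.9 kcal/mol in the median and a pair's gap by 0.4 kcal/mol, sizes without sign; eight of ten gaps move by 1.0 kcal/mol or less; counted over the 253 pairs whose gap is called at B3LYP/def2-SVP: the same order at B3LYP-D3(BJ)/def2-SVP in 236, the other order in none, too close to call in 17; this pair is among those counted.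

If a further pair of this class is in question, the gap at B3LYP/def2-SVP carries over to B3LYP-D3(BJ)/def2-SVP as it is, within 1.0 kcal/mol in eight cases of ten; a single barrier is another matter: its median move, 0.9 kcal/mol, is at least twice the gap's, 0.4 kcal/mol; what is counted is how the change of level carries through a pair, not the error of either level.

Worked on this pair: a move of 0.1 kcal/mol, within the 1.0 kcal/mol that eight of ten keep; the order of the two holds, with the 2-furyl member the lower at B3LYP/def2-SVP as at B3LYP-D3(BJ)/def2-SVP.

How often such an estimate holds was counted on some computed cases of the class; for further cases it may hold less often.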